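`C=[C:5]=[CH:9][NH:8]C(C)[CH:7]=[O:4]`

Five atoms make up the ring in which the bonds change: C5, C9, N8, the methyl-bearing carbon next to nitrogen, and C7. In the reactant `C=[C:5]=[CH:9][NH:8]C(C)[CH:7]=[O:4]` the central allene carbon C5 and the aldehyde carbon C7 stand at the two ends of this chain. In the product `C=[C:5]1[C@H:7]([O-:4])[C@H](C)[NH+:8]=[CH:9]1` they are joined. C7-C5 forms and closes the ring. C9-C5 drops to a single bond, N8-C9 rises to a double bond, and C7-O4 drops to a single bond. As drawn, O4 ends with a negative formal charge and N8 with a positive one. The terminal methylene group stays attached to C5 outside the ring. How high is the barrier to this closure, and what does that height come to in time?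

The convention comes before any energy: unless something else is named, an energy here is a free energy (low modes after Grimme, 1 M) at ωB97M-V/def2-TZVP on geometries from B3LYP-D3(BJ)/def2-SVP in the gas phase, and a barrier is counted from the minimum at the reactant end of the path. For the ring closure the calculation finds a barrier of 22.4 kcal/mol in free energy (low modes after Grimme, 1 M) above the minimum at the reactant end of the path at ωB97M-V/def2-TZVP//B3LYP-D3(BJ)/def2-SVP in the gas phase.

Two quantities translate such a barrier into time. The rate constant is what transition state theory gives for a free-energy barrier at one stated temperature, for the gas phase. The half-life is the time after which half of the starting molecules are left at that rate constant. Transition state theory turns the barrier into an Eyring rate constant of 5.0 x 10^-2 s-1 at 353 K (80 °C), from the free energy (low modes after Grimme, 1 M) barrier carried to that temperature. This rate constant yields a half-life of 13.8 s at 353 K (80 °C), from the free energy (low modes after Grimme, 1 M) barrier carried to that temperature. Such a time is counted in seconds. Both numbers carry a caution.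

None of these times is sharper than the barrier behind it, and a barrier at this level may be off by 3 to 5 kcal/mol, which at room temperature is a factor of about 160 to 4,600 in rate.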